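`C=[C:9]1O[CH:8]=[CH:1][N:5]1C`

Look first at the ring of four atoms in which the bonds change at the saddle point of this step, N5, C1, C8 and C9: `C=[C:9]1O[CH:8]=[CH:1][N:5]1C>>C=[C:9]1O[C@H:8]1/[CH:1]=[N:5]/C`.

Read the structures with me. On the left you have a five-membered ring of C9, oxygen, C8, C1 and N5, with a methylene group doubly bonded to C9 and a methyl group on N5. What has to happen to reach the right-hand side? C9-C8 forms, and this closes a three-membered ring with the oxygen. N5-C9 breaks. C8-C1 drops to a single bond, and N5-C1 rises to a double bond. C1 and N5 now sit in a chain on C8.

Where was the geometry found? The saddle point and the minima on both sides were optimised at B3LYP-D3(BJ)/def2-SVP, and every other level here is a single point on those geometries. Two questions stand open. How high is the barrier at the geometry's own level? And how far from that value do the two single points lie?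

Unless something else is named, an energy here is an electronic energy at B3LYP-D3(BJ)/def2-SVP in the gas phase, and a barrier is counted from the minimum at the reactant end of the path. The climb from `C=C1OC=CN1C` comes out as an 85.6 kcal/mol barrier in electronic energy above the minimum at the reactant end of the path at B3LYP-D3(BJ)/def2-SVP in the gas phase.

Now the single points. In a level's name, you read the geometry's level behind the double slash. The first single point returns an 84.7 kcal/mol barrier in electronic energy above the minimum at the reactant end of the path at B3LYP/def2-SVP//B3LYP-D3(BJ)/def2-SVP in the gas phase. The second brings an 86.9 kcal/mol barrier in electronic energy above the minimum at the reactant end of the path at M06-2X/def2-TZVP//B3LYP-D3(BJ)/def2-SVP in the gas phase.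

What about the two ends of the path? Between `C=C1OC=CN1C` and `C=C1O[C@H]1/C=N/C`, the calculation finds a 35.9 kcal/mol reaction energy in electronic energy between the minima at the two ends of the path at B3LYP-D3(BJ)/def2-SVP in the gas phase. The first single point gives a 34.3 kcal/mol reaction energy in electronic energy between the minima at the two ends of the path at B3LYP/def2-SVP//B3LYP-D3(BJ)/def2-SVP in the gas phase. The second arrives at a 33.2 kcal/mol reaction energy in electronic energy between the minima at the two ends of the path at M06-2X/def2-TZVP//B3LYP-D3(BJ)/def2-SVP in the gas phase.

Back to the barrier, then, and take the levels in the same order. What separates each single point from the geometry's own level? In electronic energy in the gas phase, the change from B3LYP-D3(BJ)/def2-SVP to B3LYP/def2-SVP//B3LYP-D3(BJ)/def2-SVP moves the barrier, counted from the minimum at the reactant end of the path, by 0.8 kcal/mol, which counts as about the same. Now the second single point: in electronic energy in the gas phase, the change from B3LYP-D3(BJ)/def2-SVP to M06-2X/def2-TZVP//B3LYP-D3(BJ)/def2-SVP raises the barrier, counted from the minimum at the reactant end of the path, by 1.3 kcal/mol.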